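Start with what the forecaster could see, and what it could not. It saw the two drawn molecules, the product, and the list of bonds that change; it saw no number of the calculation. You have the same view for the moment. Partner A is `[CH3:8][C:6](N)=O`, which bears C6 and C8, and partner B is `C/[CH:5]=[CH:7]/N`, which bears C5 and C7. The labelled reaction is `C/[CH:5]=[CH:7]/N.N[C:6](=O)[CH3:8]>>C[C@@H:5]([C:6](N)=O)[C@@H:7](N)[CH3:8]`. Read it off slowly. C8 is the methyl carbon of partner A and C6 is its carbonyl carbon. C5 and C7 are the two carbons of the double bond in partner B, and C7 is the one that carries the amino group. In the product, C6-C5 is a new bond, C8-C7 is a new bond, and C8-C6 is lost. No hydrogen changes its place. The four reacting atoms form a ring of four atoms at the transition state.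

How did the forecaster get from there to a barrier? The forecaster reasoned that a methyl group handed from one carbon to another would have to be partly bonded to both at once. It thought the overlap in such an arrangement would be poor, and it thought the carbon-carbon single bond to be cleaved would be a strong one. The forecaster expected some help from the substituents, since the amino group should push electron density toward C5. C5 should then attack the carbonyl carbon C6, while C7 should be ready to accept the arriving methyl group. The forecaster judged that this help would leave the cost beyond what a thermal reaction could cross.

What about the geometry? The forecaster expected the attack of C5 on C6 to go ahead of the methyl transfer, so C6-C5 should be the shorter of the two new contacts at the transition state. With one bond breaking, two forming and a large reorganisation, the forecaster expected a transition state midway along the path.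

Now to the calculation, and you begin with the geometry. Take the methyl transfer. The optimised saddle point has C8-C7 measuring 2.42 Å at the transition state. The forecast of 2.35 Å for C8-C7 was 0.07 Å too short, which counts as a hit. Where does the other new bond stand? In the same structure you find C6-C5 measuring 1.58 Å, and for reference the path ends with C6-C5 measuring 1.53 Å at the product end of the path. On this distance, the blind forecast of 2.20 Å for C6-C5 at the transition state was 0.62 Å too long. The bond that has to go is stretched as well: the structure shows C8-C6 measuring 1.88 Å.

How far has each bond come? One convention is needed here: the charges are IAO charges and the bond orders are of Wiberg's kind, in the IAO basis, at B3LYP-D3(BJ)/def2-SVP. By that count, C6-C5 has covered 89% of the way to its product bond order at the transition state, and C8-C7 has covered 17% of the way to its product bond order. For the breaking bond, C8-C6 has covered 39% of the way to its product bond order. You can also ask which way the electrons have gone, and the answer is that partner B has given up 0.56 e of charge at the transition state. Which motion carries the system over the top? There is a single imaginary frequency of 617i cm-1, and of the stretching of the three forming and breaking bonds in the imaginary mode, C8-C6 makes up 79%. Averaged over the bonds, the three forming and breaking bonds have made 48% of their change in bond order on average at the transition state. As to the place of the saddle point on the path, the blind forecast that the transition state would be central holds: the saddle point is central.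

That leaves the height. Before any energy, note the convention: energies are given in electronic energy at M06-2X/def2-TZVP//B3LYP-D3(BJ)/def2-SVP in the gas phase, unless something else is named, and a barrier is counted from the complex of the two partners. The product side is reached with a reaction energy in electronic energy between the minima at the two ends of the path at M06-2X/def2-TZVP//B3LYP-D3(BJ)/def2-SVP in the gas phase that comes to -16.5 kcal/mol. How high is the climb? The calculation finds a barrier in electronic energy above the complex of the two partners at M06-2X/def2-TZVP//B3LYP-D3(BJ)/def2-SVP in the gas phase that comes to 73.7 kcal/mol. The blind forecast of 68.0 kcal/mol for the barrier in electronic energy above the complex of the two partners at M06-2X/def2-TZVP//B3LYP-D3(BJ)/def2-SVP in the gas phase was 5.7 kcal/mol too low.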